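Student: For `N#C[S@:5]([S:4][CH3:6])=[O:3]>>[CH2:6]=[S:4].N#C[S:5][OH:3]`, how high is the barrier, and how much does that number differ from one level of theory to another?

Tutor: Begin with the bonds. H6-O3 forms, H6-C6 breaks and S4-S5 breaks. C6-S4 rises to a double bond, and S5-O3 drops to a single bond. Now read the reactant: C6 is the methyl carbon on S4, and S4 is joined to S5, which also carries O3 and the cyano group. So H6 passes from C6 to O3, and the molecule comes apart between the two sulfur atoms. As drawn, from left to right, this step is a syn elimination of a thiosulfinate over five centres, giving a thiocarbonyl compound and a sulfenic acid. At the saddle point the reacting atoms H6, O3, S5, S4 and C6 form a ring of five atoms. That saddle point and the minima on both sides were optimised at B3LYP-D3(BJ)/def2-SVP, and each other level here is a single point on those geometries.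

Two questions stand open. How high is the saddle point above the reactant? How far apart are the numbers from the various levels?

Unless something else is named, an energy here is an electronic energy at B3LYP-D3(BJ)/def2-SVP in the gas phase, and a barrier is counted from the reactant at its lowest located minimum. For this step the calculation arrives at a barrier in electronic energy above the reactant at its lowest located minimum at B3LYP-D3(BJ)/def2-SVP in the gas phase that comes to 15.8 kcal/mol. Between the two sides of the reaction it has a 10.8 kcal/mol reaction energy in electronic energy between the separate, relaxed molecules of the two sides at B3LYP-D3(BJ)/def2-SVP in the gas phase.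

Now keep the functional of the geometries and change the basis set. The next single point yields a barrier in electronic energy above the reactant at its lowest located minimum at B3LYP-D3(BJ)/6-31G(d)//B3LYP-D3(BJ)/def2-SVP in the gas phase that comes to 20.5 kcal/mol. Beside it stands a 14.3 kcal/mol reaction energy in electronic energy between the separate, relaxed molecules of the two sides at B3LYP-D3(BJ)/6-31G(d)//B3LYP-D3(BJ)/def2-SVP in the gas phase. Going from B3LYP-D3(BJ)/def2-SVP to B3LYP-D3(BJ)/6-31G(d)//B3LYP-D3(BJ)/def2-SVP, in electronic energy in the gas phase, raises the barrier, counted from the reactant at its lowest located minimum, by 4.7 kcal/mol.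

A further basis set gives a barrier in electronic energy above the reactant at its lowest located minimum at B3LYP-D3(BJ)/def2-TZVP//B3LYP-D3(BJ)/def2-SVP in the gas phase that comes to 25.1 kcal/mol. For the two sides the calculation has a 20.1 kcal/mol reaction energy in electronic energy between the separate, relaxed molecules of the two sides at B3LYP-D3(BJ)/def2-TZVP//B3LYP-D3(BJ)/def2-SVP in the gas phase. Going from B3LYP-D3(BJ)/def2-SVP to B3LYP-D3(BJ)/def2-TZVP//B3LYP-D3(BJ)/def2-SVP, in electronic energy in the gas phase, raises the barrier, counted from the reactant at its lowest located minimum, by 9.3 kcal/mol.

Then keep the basis set of the geometries and change the functional. The calculation now arrives at a barrier in electronic energy above the reactant at its lowest located minimum at PBE0-D3(BJ)/def2-SVP//B3LYP-D3(BJ)/def2-SVP in the gas phase that comes to 16.7 kcal/mol. With it comes a 13.7 kcal/mol reaction energy in electronic energy between the separate, relaxed molecules of the two sides at PBE0-D3(BJ)/def2-SVP//B3LYP-D3(BJ)/def2-SVP in the gas phase. Going from B3LYP-D3(BJ)/def2-SVP to PBE0-D3(BJ)/def2-SVP//B3LYP-D3(BJ)/def2-SVP, in electronic energy in the gas phase, moves the barrier, counted from the reactant at its lowest located minimum, by 0.9 kcal/mol, which counts as about the same.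

One functional remains, and it yields a barrier in electronic energy above the reactant at its lowest located minimum at ωB97X-D/def2-SVP//B3LYP-D3(BJ)/def2-SVP in the gas phase that comes to 19.3 kcal/mol. Its figure for the two sides is a 7.6 kcal/mol reaction energy in electronic energy between the separate, relaxed molecules of the two sides at ωB97X-D/def2-SVP//B3LYP-D3(BJ)/def2-SVP in the gas phase. Going from B3LYP-D3(BJ)/def2-SVP to ωB97X-D/def2-SVP//B3LYP-D3(BJ)/def2-SVP, in electronic energy in the gas phase, raises the barrier, counted from the reactant at its lowest located minimum, by 3.5 kcal/mol.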